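How close can somebody get to this transition state with only the structures to go on?

Start with what the forecaster could see: the structures, the bonds that change, the level of theory, the medium and what was asked. It could see no number of the calculation. The reactant is `[CH2:2]=[CH:3]/[CH:6]=[CH:1]/COC[C:5](=[CH2:7])C1OCCO1`, and the product is `[CH:3]1=[CH:6][C@H:1]2COC[C@:5]2(C2OCCO2)[CH2:7][CH2:2]1`. In the reactant, the chain of C2, C3, C6 and C1 carries two double bonds, C2-C3 and C6-C1. C5 bears the dioxolane ring and is double-bonded to the terminal methylene C7. A methylene, the ether oxygen and a second methylene link C1 to C5.

The step drawn here, read from left to right, is an intramolecular Diels-Alder reaction.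

Two bonds form, C2-C7 and C1-C5. C3-C6 rises to a double bond, and C2-C3, C6-C1 and C7-C5 each drop to a single bond. The product holds a five-membered ring with the ether oxygen, fused to a six-membered ring with one double bond.

The forecaster reasoned that the alkene carried no strong activating group and that the dioxolane would polarize it only mildly. The forecaster expected an extra cost from the trans arrangement, which would force the short tether awkwardly across the forming ring. The forecaster inferred its barrier from these two points. Turning to the new bonds, the forecaster expected them to be clearly unequal. The forecaster reasoned that approach of C1 to the quaternary C5 would be difficult and that the terminal methylene C7 could engage C2 readily. C2-C7 should therefore be the shorter and more developed bond, and C1-C5 should remain long. The forecaster concluded that with the bonds partly formed and the diene and alkene keeping much of their character the transition state would be central.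

Now go to the saddle point itself, which has a single imaginary frequency of 461i cm-1. The optimised structure has C2-C7 measuring 2.28 Å at the transition state. The forecast of 2.15 Å for C2-C7 came out 0.13 Å too short, which counts as a hit. Across the ring, the other new bond has C1-C5 measuring 2.20 Å. The forecast of 2.45 Å for C1-C5 came out 0.25 Å too long. The guess that C2-C7 would be the shorter new bond does not hold, and the lengths are more nearly equal than forecast.

How far have the bonds come at this point? For that question, the charges are IAO charges and the bond orders are of Wiberg's kind, in the IAO basis, at B3LYP-D3(BJ)/def2-SVP. The two new bonds stand at a C2-C7 bond order of 0.37 at the transition state and a C1-C5 bond order of 0.33. Along the diene the calculation has a C2-C3 bond order of 1.52, a C6-C1 bond order of 1.48 and a C3-C6 bond order of 1.37. The alkene has a C7-C5 bond order of 1.49. C2-C7 has covered 37% of the way to its product bond order, and C1-C5 has covered 35% of the way to its product bond order. On average the two forming bonds stand at 36% of their change in bond order. The blind forecast that the transition state would be central does not hold: this is an early transition state.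

Next, compare the two new bonds with each other. At the transition state, C2-C7 and C1-C5 are about equally far along, with a synchronicity of 0.97 at the transition state. Along the path C2-C7 and C1-C5 change together, and along the path the bonds change in one stage. In the motion across the saddle point, of the stretching of the two forming bonds in the imaginary mode, C2-C7 makes up 62%.

The energies remain. For these, barriers are counted from the minimum at the reactant end of the path; unless something else is named they are given in electronic energy, in the gas phase, at ωB97M-V/def2-TZVP//B3LYP-D3(BJ)/def2-SVP. Over the whole step the calculation arrives at a reaction energy in electronic energy between the minima at the two ends of the path at ωB97M-V/def2-TZVP//B3LYP-D3(BJ)/def2-SVP in the gas phase that comes to -35.2 kcal/mol. For the climb itself, the barrier in electronic energy above the minimum at the reactant end of the path in the gas phase, always with the saddle point and the minima on both sides as optimised at B3LYP-D3(BJ)/def2-SVP, comes to 20.1 kcal/mol at B3LYP-D3(BJ)/def2-SVP, 25.7 kcal/mol at B3LYP/6-31G(d), 20.3 kcal/mol at B3LYP-D3(BJ)/6-31G(d), 23.2 kcal/mol at M06-2X/def2-TZVP and 23.9 kcal/mol at ωB97M-V/def2-TZVP. The blind forecast of 27.0 kcal/mol for the barrier in electronic energy above the minimum at the reactant end of the path at ωB97M-V/def2-TZVP//B3LYP-D3(BJ)/def2-SVP in the gas phase came out 3.1 kcal/mol too high.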